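The reactant `CCC(=O)[C@H:3]1[CH:4]=[CH:7][CH:5]=[CH:1]C1` is a six-membered ring that holds a conjugated diene and two saturated carbons. One of these, C3, carries the propanoyl group and the hydrogen H3. C3 is bonded to C4, and the diene runs on from C4 through C7 and C5 to C1. The other saturated carbon, an unlabelled methylene group, links C1 to C3 and closes the ring. In the product `CCC(=O)[C:3]1=[CH:4][CH:7]=[CH:5][CH2:1]C1` the former H3 stands on C1, and C3 has become part of the diene, so that the carbonyl carbon is now attached directly to a ring double bond. With labels the step is `CCC(=O)[C@@H:3]1C[CH:1]=[CH:5][CH:7]=[CH:4]1>>CCC(=O)[C:3]1=[CH:4][CH:7]=[CH:5][CH2:1]C1`.

The bond changes can be read off these drawings. H3-C3 breaks and H3-C1 forms. C3-C4 rises to a double bond, and C4-C7 drops to a single bond. C7-C5 rises to a double bond, and C5-C1 drops to a single bond. In the transition state the carbonyl of the propanoyl group is turned s-trans to the forming C3-C4 double bond.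

From the structures one would expect a hydrogen shift through a single cyclic transition state. The forecaster reasoned that the hydrogen would be shared between the two terminal carbons and that no intermediate would appear. It reasoned that the six-membered ring should keep C1 and C3 wider apart than such a shift would like, which should make the climb harder. The forecaster thought that the acyl group should weaken the bond from C3 to the hydrogen and that it should bring the barrier back down. Bond breaking at C3 and bond making at C1 were expected to go in concert. The forecaster judged that the hydrogen would lie about midway at the top and that the transition state would be central.

Two conventions are needed for the walk along the path: energies are given in electronic energy at B3LYP-D3(BJ)/def2-SVP in the gas phase, unless something else is named, and a barrier is counted from the minimum at the reactant end of the path. Likewise, bond orders are Wiberg bond orders in the IAO basis.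

Near the reactant end the thing to look at is where H3 stands between its two carbons: 6% into the stretch of the path in which the bonds change, the electronic energy at B3LYP-D3(BJ)/def2-SVP in the gas phase stands at 15.7 kcal/mol above the minimum at the reactant end of the path; H3-C1 is 2.09 Å long (bond order 0.04), H3-C3 is 1.13 Å long (0.83). The next question is where the top of the path lies, and the transition state comes at 51% of the stretch of the path in which the bonds change. The climb to that top comes out as a barrier of 37.6 kcal/mol in electronic energy above the minimum at the reactant end of the path at B3LYP-D3(BJ)/def2-SVP in the gas phase. A single-point energy on the same geometries yields a barrier of 40.1 kcal/mol in electronic energy above the minimum at the reactant end of the path at ωB97M-V/def2-TZVP//B3LYP-D3(BJ)/def2-SVP in the gas phase. On the height of the climb, the blind forecast of 31.0 kcal/mol for the barrier in electronic energy above the minimum at the reactant end of the path at B3LYP-D3(BJ)/def2-SVP in the gas phase lies 6.6 kcal/mol under the calculated value.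

Beyond the top the same two distances are worth reading again near the product end, where 93% into the stretch of the path in which the bonds change, the electronic energy at B3LYP-D3(BJ)/def2-SVP in the gas phase stands at 13.5 kcal/mol above the minimum at the reactant end of the path; H3-C1 is 1.14 Å long (bond order 0.85), H3-C3 is 2.00 Å long (0.05).

What remains is the character of the path as a whole. The blind forecast that the path would run in one stage holds: the path has a single stage. Turning to the sequence of the two bonds to hydrogen: the forecast that the two bonds would change together along the path holds: along the path H3-C3 and H3-C1 change together. As for the place of the saddle point, the forecast that the transition state would be central holds: judged by how far the bond changes have come, the transition state is central.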